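`F/[CH:1]=[CH:2]/[CH:6]=[CH2:7].c1coc([CH:4]=[O:5])n1`

The group on C4 is the one thing that varies. Five groups stand there in turn: oxazol-2-yl, acetoxymethyl, 1,3-dioxolan-2-yl, 3-cyanophenyl and 3,5-difluorophenyl. I write out the oxazol-2-yl case in full: `F/[CH:1]=[CH:2]/[CH:6]=[CH2:7].c1coc([CH:4]=[O:5])n1>>F[C@H:1]1[CH:2]=[CH:6][CH2:7][C@@H:4](c2ncco2)[O:5]1`. The diene is `[CH2:7]=[CH:6]/[CH:2]=[CH:1]/F`, with fluorine on C1 and a methylene end at C7, and it is common to all five. The partner that varies is the aldehyde, here `[O:5]=[CH:4]c1ncco1`. Its carbonyl carbon is C4 and its oxygen is O5.

Now the bonds. Two bonds form: C7-C4 and C1-O5. At the transition state the reacting atoms form a ring of six atoms: C1, C2, C6, C7, C4 and O5. C4-O5 drops to a single bond. C7-C6 and C2-C1 drop to single bonds as well, and C6-C2 rises to a double bond. I can read all of that off any member.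

Now the differences. Each group sits directly on C4, outside the new ring. I sort the groups by the atom that touches C4. Two groups join through a saturated carbon. In `CC(=O)OCC=O` that carbon is a methylene carrying the ester oxygen. In `O=CC1OCCO1` it is a ring carbon carrying two oxygens. Three groups join through a carbon of an unsaturated ring. In oxazol-2-yl that carbon lies between the ring oxygen and the ring nitrogen. The aldehydes `N#Cc1cccc(C=O)c1` and `O=Cc1cc(F)cc(F)c1` carry a benzene ring instead, one with a cyano group at a meta position, the other with a fluorine at both meta positions. I commit to that split and move on.

What is open? How high is each barrier? Do the two sorts of group part ways? What else changes from member to member?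

I fix the convention for energies now: here the level is ωB97M-V/def2-TZVP//B3LYP-D3(BJ)/def2-SVP in the gas phase, energies are told in electronic energy and a barrier is measured from the separated molecules, save where something else is named. I begin with one member. The lowest barrier in electronic energy above the separated molecules at ωB97M-V/def2-TZVP//B3LYP-D3(BJ)/def2-SVP in the gas phase in the series is 16.1 kcal/mol, for the 1,3-dioxolan-2-yl member. Two pairs come next. The barrier in electronic energy above the separated molecules at ωB97M-V/def2-TZVP//B3LYP-D3(BJ)/def2-SVP in the gas phase for the oxazol-2-yl member, 19.4 kcal/mol, and that for the acetoxymethyl member, 19.8 kcal/mol, are about the same. The benzene pair is the other: the barrier in electronic energy above the separated molecules at ωB97M-V/def2-TZVP//B3LYP-D3(BJ)/def2-SVP in the gas phase for the 3-cyanophenyl member, 20.6 kcal/mol, and that for the 3,5-difluorophenyl member, 20.5 kcal/mol, are about the same. Across the five members the calculation gives a range of 4.5 kcal/mol between the lowest and the highest value of the barrier in electronic energy above the separated molecules at ωB97M-V/def2-TZVP//B3LYP-D3(BJ)/def2-SVP in the gas phase in the series.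

I turn to the transition states. I take C1-O5, the new bond on the fluorine-bearing carbon. How long is it in each member? In rising order of the length of C1-O5 at the transition state: the 3,5-difluorophenyl member, 1.97 Å, and the 3-cyanophenyl member, 1.97 Å, and the oxazol-2-yl member, 1.99 Å, about the same; the acetoxymethyl member, 2.07 Å; the 1,3-dioxolan-2-yl member, 2.11 Å.

Now I ask how far each new bond has come, and I fix the terms for that: the charges are IAO charges and the bond orders are of Wiberg's kind, in the IAO basis, at B3LYP-D3(BJ)/def2-SVP. I look at the saturated pair. In the calculation, C7-C4 stands at 46% of its change in bond order at the transition state of the 1,3-dioxolan-2-yl member, and C1-O5 stands at 25% of its change in bond order. C7-C4 is further along than C1-O5 at the transition state of the 1,3-dioxolan-2-yl member. I read the acetoxymethyl member the same way. C7-C4 stands at 46% of its change in bond order at the transition state of the acetoxymethyl member, and C1-O5 stands at 29% of its change in bond order. At the transition state of the acetoxymethyl member, C7-C4 is further along than C1-O5.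

Then the three groups joined through an unsaturated ring. C7-C4 stands at 44% of its change in bond order at the transition state of the oxazol-2-yl member, and C1-O5 stands at 34% of its change in bond order. C7-C4 stands at 45% of its change in bond order at the transition state of the 3-cyanophenyl member, and C1-O5 stands at 35% of its change in bond order. C7-C4 stands at 45% of its change in bond order at the transition state of the 3,5-difluorophenyl member, and C1-O5 stands at 35% of its change in bond order.

Where on the path does each transition state stand? The transition state of the oxazol-2-yl member is early, and the transition state of the acetoxymethyl member is early. The transition state of the 1,3-dioxolan-2-yl member is early. The transition state of the 3-cyanophenyl member is central, and the transition state of the 3,5-difluorophenyl member is central.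

One quantity remains: the energy of the whole reaction. I set it out for all five. In rising order of the reaction energy in electronic energy between the separate, relaxed molecules of the two sides at ωB97M-V/def2-TZVP//B3LYP-D3(BJ)/def2-SVP in the gas phase: the 1,3-dioxolan-2-yl member, -38.6 kcal/mol; the acetoxymethyl member, -36.6 kcal/mol, and the oxazol-2-yl member, -36.2 kcal/mol, about the same; the 3,5-difluorophenyl member, -30.1 kcal/mol, and the 3-cyanophenyl member, -30.1 kcal/mol, about the same.

Does the reaction energy go along with the barrier here?

Among the five members, in every pair that differs in both, the lower barrier in electronic energy above the separated molecules at ωB97M-V/def2-TZVP//B3LYP-D3(BJ)/def2-SVP in the gas phase goes with the lower reaction energy between the separate, relaxed molecules of the two sides.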